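In the reaction as drawn, `Clc1ccc([CH:1]=[N+:6]=[N-:4])cc1.FC(F)(F)[C:5]#[CH:9]>>FC(F)(F)[C:5]1=[CH:9][C@H:1](c2ccc(Cl)cc2)[N:6]=[N:4]1`, the diazo carbon C1 carries one hydrogen and a phenyl ring with a chlorine atom para to C1, while the alkyne carbon C5 carries a trifluoromethyl group and its neighbour C9 carries one hydrogen.

The step drawn here, read from left to right, is a 1,3-dipolar cycloaddition of a diazo compound to an alkyne.

The diazo compound, `Clc1ccc([CH:1]=[N+:6]=[N-:4])cc1`, has a chain of three reacting atoms: C1 is doubly bonded to N6, and N6 is doubly bonded to N4. The formal positive charge stands on the central N6 and the formal negative charge on the terminal N4. The alkyne, `FC(F)(F)[C:5]#[CH:9]`, has its triple bond between C9, the terminal carbon, and C5, the internal carbon. The chlorine atom and the three fluorine atoms are bonded to none of the reacting atoms, and their bonds stay as drawn.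

Two bonds form in this step. C1-C9 joins the diazo carbon to the terminal alkyne carbon, and N4-C5 joins the terminal nitrogen to the alkyne carbon that holds the trifluoromethyl group. In the same step C1-N6 drops to a single bond and C9-C5 drops to a double bond. N4-N6 is drawn as a double bond on both sides of the arrow.

The product, `FC(F)(F)[C:5]1=[CH:9][C@H:1](c2ccc(Cl)cc2)[N:6]=[N:4]1`, is a neutral molecule with a new ring of five atoms, made up of C1, C9, C5, N4 and N6. C1 is now a stereocentre in that ring and bears its hydrogen and the chlorophenyl ring, and C5 now bears N4 beside its trifluoromethyl group.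

Barriers from the separated molecules, in electronic energy, in the gas phase, on geometries optimised at B3LYP-D3(BJ)/def2-SVP.

Between B3LYP-D3(BJ)/def2-SVP and B3LYP-D3(BJ)/def2-TZVP this step's barrier moves by +2.0 kcal/mol: from 8.7 kcal/mol to 10.7 kcal/mol.

Over 226 steps of the class, computed alike, that change has a median of +2.8 kcal/mol; its middle eight tenths run from +1.8 kcal/mol to +4.6 kcal/mol: this step lies inside that span.

The barrier at B3LYP-D3(BJ)/def2-SVP with the class's median added came within 1.8 kcal/mol of the barrier at B3LYP-D3(BJ)/def2-TZVP in eight of ten or more of these steps: allow for as much on a next step of the class.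

For this step too the sum came within the allowance: 11.5 kcal/mol, 0.8 kcal/mol from its barrier at B3LYP-D3(BJ)/def2-TZVP.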